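`C[CH2:8][OH:7].Clc1ccc(C[CH:4]=[O:3])cc1>>C[CH:8]=[O:7].Clc1ccc(C[CH2:4][OH:3])cc1`

`C[CH2:8][OH:7].C1COC(C[CH:4]=[O:3])O1>>C[CH:8]=[O:7].C1COC(C[CH2:4][OH:3])O1`

The pair shown is made of two reactions of a single class: from left to right as drawn, an uncatalysed transfer of two hydrogens from an alcohol to a carbonyl group each time.

Same in both: ethanol on the left-hand side, acetaldehyde on the right-hand side. The other partner on the left is an aldehyde with C4 as its carbonyl carbon; on the right it is a primary alcohol, with O3 as the hydroxyl oxygen on C4. New on the right-hand side, in both reactions: H8-C4 and H7-O3. Gone from the left-hand side: H8-C8 and O7-H7. So H8 sits on C8 in ethanol and on C4 in the product alcohol, while H7 sits on O7 in ethanol and on O3 in the product alcohol. C8-O7 rises to a double bond, and C4-O3 drops to a single bond.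

One group separates the two reactions, and it sits on the unlabelled methylene carbon bonded to C4. The 4-chlorophenyl member has a benzene ring there, with chlorine opposite the point of attachment. The 1,3-dioxolan-2-yl member has a five-membered ring there, attached through the carbon between its two ring oxygens. On both sides of each reaction, that methylene carbon stands between the group and C4, so the group is not on a changing atom but on a neighbour of one.

A reaction energy is, for both members, the difference between the separate, relaxed molecules of the two sides, left-hand side subtracted from right-hand side; only the level changes; the reaction energies stay electronic and in the gas phase; lower means further towards the negative; at 1.0 kcal/mol or less apart, two reaction energies are too close to call; the four numbers rest on the structures optimised at B3LYP-D3(BJ)/def2-SVP.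

Taken at B3LYP-D3(BJ)/def2-SVP, the reaction energy is -2.9 kcal/mol in the 4-chlorophenyl member's case and -4.6 kcal/mol in the 1,3-dioxolan-2-yl member's; the 1,3-dioxolan-2-yl member's reaction energy is the lower of the two, by 1.7 kcal/mol.

At ωB97M-V/def2-TZVP the 4-chlorophenyl member shows a reaction energy of -2.6 kcal/mol, the 1,3-dioxolan-2-yl member one of -3.5 kcal/mol: too close to call, the difference being 0.9 kcal/mol.

The 1,3-dioxolan-2-yl member's reaction energy less the 4-chlorophenyl member's equals the energy of an exchange on paper, in which the 1,3-dioxolan-2-yl member's reaction runs forwards and the 4-chlorophenyl member's backwards.

Putting ωB97M-V/def2-TZVP in place of B3LYP-D3(BJ)/def2-SVP shifts the 4-chlorophenyl member's reaction energy by +0.3 kcal/mol and the 1,3-dioxolan-2-yl member's by +1.1 kcal/mol; the difference between the two changes by 0.8 kcal/mol, from -1.7 kcal/mol to -0.9 kcal/mol.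

For 249 pairs from 225 reactions of the class, by size, reaction energies shift by 0.6 kcal/mol in the median and differences change by 0.5 kcal/mol; eight in ten differences change by no more than 1.2 kcal/mol; of 157 pairs with a lower member at B3LYP-D3(BJ)/def2-SVP, that member is still the lower at ωB97M-V/def2-TZVP in 139, the other one in none, and the call is too close in 18; this pair is part of that count.

In the case of one more pair from this class, take the difference as it stands at B3LYP-D3(BJ)/def2-SVP and use that value at ωB97M-V/def2-TZVP: eight pairs out of ten stay within 1.2 kcal/mol; in 139 of the 157 ranked pairs the lower member stays the same; for a single reaction energy the median shift is 0.6 kcal/mol, above the difference's 0.5 kcal/mol yet under two times that; the accuracy of either level is not what these counts test.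

In this pair the difference changes by 0.8 kcal/mol, within the rule's 1.2 kcal/mol; the 1,3-dioxolan-2-yl member lies lower at B3LYP-D3(BJ)/def2-SVP, while at ωB97M-V/def2-TZVP no lower member can be named.

How often such an estimate holds was counted on some computed cases of the class; for further cases it may hold less often.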